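Follow the step `CC(C)[C@@:3]1(C)[CH:6]=[CH:9][C:5]1=O>>CC(C)/[C:3](C)=[CH:6]\[CH:9]=[C:5]=O` from the reactant end to the product end, and state where the transition state lies and how high the barrier stands.

One bond has to break, C5-C3, and the drawing shows none that forms. The reactant is a four-membered ring. C3 carries a methyl group and an isopropyl group, C5 carries the carbonyl oxygen, and C6 and C9 each carry one hydrogen. Along the ring, C3 is joined to C5 on one side and to C6 on the other, and C9 links C6 to C5. The drawn product is an open chain in the order C3, C6, C9, C5, with the oxygen on C5. Three other bonds differ between the two drawings: C6-C3 rises to a double bond, C9-C6 drops to a single bond, and C5-C9 rises to a double bond. C3 keeps its methyl group and its isopropyl group in the chain. C5 then stands between two double bonds, one to C9 and one to the oxygen.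

The step drawn here, read from left to right, is an electrocyclic ring opening of a cyclobutenone to a vinylketene. The path runs in one stage. Bond orders are Wiberg bond orders in the IAO basis and charges are IAO charges. The level here is B3LYP-D3(BJ)/def2-SVP in the gas phase and the kind of energy electronic energy, save where another is named; a barrier is measured from the minimum at the reactant end of the path.

In the calculation, the bond to look at on the climb is C5-C3: 4% into the stretch of the path in which the bonds change, the electronic energy at B3LYP-D3(BJ)/def2-SVP in the gas phase stands at 8.9 kcal/mol above the minimum at the reactant end of the path; C5-C3 is 1.68 Å long (bond order 0.84).

At what point of the stretch does C5-C3 reach half of its change? C5-C3 reaches half of its change at 54% of the stretch of the path in which the bonds change.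

Where does the transition state lie? The transition state lies at 60% of that stretch.

What do the length and the bond order of C5-C3 come to there? 60% into the stretch of the path in which the bonds change, the electronic energy at B3LYP-D3(BJ)/def2-SVP in the gas phase stands at 28.0 kcal/mol above the minimum at the reactant end of the path; C5-C3 is 2.12 Å long (bond order 0.41).

How high is the barrier? The calculation gives a 28.0 kcal/mol barrier above the minimum at the reactant end of the path, in electronic energy at B3LYP-D3(BJ)/def2-SVP in the gas phase, and beside it stands a 31.4 kcal/mol barrier above the minimum at the reactant end of the path, in electronic energy at ωB97M-V/def2-TZVP//B3LYP-D3(BJ)/def2-SVP in the gas phase.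

How far has the breaking bond C5-C3 moved at the transition state? At the transition state the breaking bond stands at 59% of its change in bond order; under 40% counts as early and over 60% as late, so it is central; the per cent of the stretch measures something else, the place on the way.

Then look at C5-C3 once more: 98% into the stretch of the path in which the bonds change, the electronic energy at B3LYP-D3(BJ)/def2-SVP in the gas phase stands at 17.4 kcal/mol above the minimum at the reactant end of the path; C5-C3 is 2.46 Å long (bond order 0.11).

The point at 98% of that stretch is not the path's end: its energy stands 22.4 kcal/mol above the minimum at the product end of the path. The step as a whole comes out with a -5.0 kcal/mol reaction energy between the minima at the two ends of the path, in electronic energy at B3LYP-D3(BJ)/def2-SVP in the gas phase.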